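`C/[CH:6]=[CH:8]\Cl.N#Cc1ccc([C:10](=[O:9])[O:4][OH:3])cc1`

How does changing the group on C8 from chloro in `C/[CH:6]=[CH:8]\Cl` to trifluoromethoxy in `C/[CH:6]=[CH:8]\OC(F)(F)F` act on the barrier and the transition state of oxygen transfer from `N#Cc1ccc([C:10](=[O:9])[O:4][OH:3])cc1`? The bonds to make are C6-O3, C8-O3 and H3-O9, and the bonds to break are O3-H3 and O3-O4, as the drawn reactions `C/[CH:6]=[CH:8]\OC(F)(F)F.N#Cc1ccc([C:10](=[O:9])[O:4][OH:3])cc1>>C[C@@H:6]1[C@H:8](OC(F)(F)F)[O:3]1.N#Cc1ccc([C:10]([OH:9])=[O:4])cc1` and `C/[CH:6]=[CH:8]\Cl.N#Cc1ccc([C:10](=[O:9])[O:4][OH:3])cc1>>C[C@H:6]1[C@@H:8](Cl)[O:3]1.N#Cc1ccc([C:10]([OH:9])=[O:4])cc1` lay out for the trifluoromethoxy and chloro members. O3 leaves O4 and ends up bound to C6 and C8, while H3 ends up on O9. The product `C[C@H:6]1[O:3][C@H:8]1OC(F)(F)F` holds a three-membered ring. C6-C8 drops to a single bond. On the other partner, O4-C10 rises to a double bond and C10-O9 drops to a single bond, which leaves `N#Cc1ccc(C(=O)O)cc1`.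

The varied group sits directly on C8, a carbon that gains a bond to O3, and C6 is its neighbour. What does the exchange do to the barrier? Does the bond on C8 respond at the transition state, or the one on C6, and where does the step end?

Unless something else is named, an energy here is an electronic energy at ωB97M-V/def2-TZVP on geometries from B3LYP-D3(BJ)/def2-SVP in the gas phase, and a barrier is counted from the separated molecules. Across the pair, from the chloro member to the trifluoromethoxy member the barrier in electronic energy above the separated molecules at ωB97M-V/def2-TZVP//B3LYP-D3(BJ)/def2-SVP in the gas phase goes down by 1.9 kcal/mol, from 23.7 kcal/mol to 21.8 kcal/mol.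

Now the transition states. Bond orders are Wiberg bond orders in the IAO basis, at B3LYP-D3(BJ)/def2-SVP. The transition state is early in both members. The bond to ask about at the outset is C8-O3, on the carbon that carries the group. The two members are about the same in the mean share of their change in bond order that the several forming and breaking bonds have made, the share of its change in bond order that C8-O3 has made, the share of its change in bond order that H3-O9 has made, the share of its change in bond order that O3-H3 has made, the share of its change in bond order that O3-O4 has made and the synchronicity, all at the transition state. The neighbouring carbon comes next, with C6-O3. The share of its change in bond order that C6-O3 has made at the transition state of the chloro member, 40%, is larger than that at the transition state of the trifluoromethoxy member, 32%. Within one member, at the transition state of the trifluoromethoxy member, C6-O3 and C8-O3 are about equally far along.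

The bond between the two oxygens is the next to examine. At O3-O4, at the transition state of the chloro member, H3-O9 is less advanced than O3-O4, and at the transition state of the chloro member, O3-H3 is less advanced than O3-O4. Across to the other member, O3-O4 is further along than H3-O9 at the transition state of the trifluoromethoxy member, and at the transition state of the trifluoromethoxy member, O3-H3 is less advanced than O3-O4.

Then comes the transfer of H3 from O3 to O9. C6-O3 is further along than H3-O9 at the transition state of the chloro member, and C6-O3 is further along than H3-O9 at the transition state of the trifluoromethoxy member. For the two bonds at H3, at the transition state of the trifluoromethoxy member, H3-O9 and O3-H3 are about equally far along.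

Where does the step end? The reaction energy in electronic energy between the separate, relaxed molecules of the two sides at ωB97M-V/def2-TZVP//B3LYP-D3(BJ)/def2-SVP in the gas phase for the trifluoromethoxy member, -54.6 kcal/mol, is lower than that for the chloro member, -52.2 kcal/mol. Finally, back at the barrier, the barrier in electronic energy above the separated molecules at B3LYP-D3(BJ)/def2-SVP in the gas phase for the chloro member, 11.9 kcal/mol, is higher than that for the trifluoromethoxy member, 10.2 kcal/mol.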